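Student: How does a hydrogen get from one carbon to its neighbour in this molecule, and what does the move cost?

Tutor: Let's make that sharper: at the transition state, how far has the old bond gone and how far has the new one come? Begin with the drawing, `CCO[CH2:1][C:8][O:7]C>>CCO/[CH:1]=[CH:8]/[O:7]C`. The step drawn here, read from left to right, is a 1,2-shift of hydrogen in a singlet carbene. C1 bears the ethoxy group and two hydrogens, one of them H1. C8 is bonded only to C1 and to O7 of the methoxy group. In the product, each of these two carbons holds one hydrogen and one oxygen. So H1-C1 breaks, H1-C8 forms, and C1-C8 rises to a double bond.

Is there a stop on the way, or one passage? The path has a single stage. Now take the two bonds to H1 in turn. The ends of the path have H1-C1 at 1.12 Å at the reactant end of the path and H1-C8 at 1.09 Å at the product end of the path. At the saddle point, the optimised structure has lengths of 1.34 Å for H1-C8 and 1.34 Å for H1-C1 at the transition state. Progress needs a scale, and here charges are IAO charges and bond orders are Wiberg bond orders in the IAO basis, at B3LYP-D3(BJ)/def2-SVP. H1-C8 has made 45% of its change in bond order at the transition state, and H1-C1 has made 49% of its change in bond order. H1-C1 and H1-C8 are about equally far along at the transition state. The same structure has H1-C8 with a bond order of 0.44 at the transition state, H1-C1 with a bond order of 0.46 and C1-C8 with a bond order of 1.32. Where does that place the saddle point between reactant and product? This is a central transition state.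

Which way does charge move as the hydrogen crosses? The migrating atom shows 0.10 e on H1 at the reactant end of the path and 0.19 e on H1 at the transition state. The receiving carbon shows -0.01 e on C8 at the reactant end of the path and -0.17 e on C8 at the transition state.

That leaves your question of cost, so how high is the climb? Here, unless something else is named, an energy here is a free energy (harmonic, 1 atm) at ωB97M-V/def2-TZVP on geometries from B3LYP-D3(BJ)/def2-SVP in the gas phase and a barrier is counted from the reactant at its lowest located minimum. The hydrogen has to cross a 16.4 kcal/mol barrier at ωB97M-V/def2-TZVP//B3LYP-D3(BJ)/def2-SVP in the gas phase, in free energy (harmonic, 1 atm), above the reactant at its lowest located minimum. And where does the step end? The calculation closes the path with a -44.8 kcal/mol reaction energy at ωB97M-V/def2-TZVP//B3LYP-D3(BJ)/def2-SVP in the gas phase, in free energy (harmonic, 1 atm), between the reactant and the product, each at its lowest located minimum.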